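`C/[C:3](=[CH:8]/[CH:1]=[N:4]/c1ccco1)[O:2][SiH:9](C)C`

You have two bonds to watch in this case, N4-Si9, which forms, and O2-Si9, which breaks, and you can read both off the reaction as drawn: `C/[C:3](=[CH:8]/[CH:1]=[N:4]/c1ccco1)[O:2][SiH:9](C)C>>C[C:3](/[CH:8]=[CH:1]\[N:4](c1ccco1)[SiH:9](C)C)=[O:2]`. As drawn, from left to right, this step is a 1,5-shift of a silyl group from oxygen to nitrogen.

What do you have on the left? An open chain that runs through O2, C3, C8, C1 and N4, a silyl enol ether and an imine in one molecule. C3 carries a methyl group and O2, and it is double-bonded to C8, while C1 is double-bonded to N4. C8 and C1 each carry one hydrogen. What sits on the silicon? Si9 bears one hydrogen and two methyl groups. And on the nitrogen? N4 carries a furan ring, joined through the ring carbon next to the ring oxygen.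

What do you have on the right? A ketone whose chain ends in an enamine nitrogen. C3-O2 rises to a double bond, and C8-C3 drops to a single bond. C1-C8 rises to a double bond, and N4-C1 drops to a single bond. N4 now has three single bonds, to C1, to Si9 and to the furan ring, and O2 has C3 as its one partner.

The two levels differ in how the energy is computed, not in the structures: the geometries are those of B3LYP-D3(BJ)/def2-SVP; each reaction energy is taken between the reactant and the product, each at its lowest located minimum; the comparison is of electronic energies in the gas phase. From M06-2X/def2-TZVP to ωB97M-V/def2-TZVP this step's reaction energy goes from 5.3 kcal/mol to 3.4 kcal/mol; that is a shift of -1.9 kcal/mol. Over 66 counted steps of this class, shifts run from -2.1 kcal/mol to -0.7 kcal/mol in eight cases of ten, with a median of -1.4 kcal/mol; among those counted, this step lies inside that span. Given a further step of the class, the estimate of the reaction energy at ωB97M-V/def2-TZVP is the value at M06-2X/def2-TZVP less 1.4 kcal/mol, with a margin of 0.7 kcal/mol (how far that span reaches from its median); that margin is on the change of level alone. For this step the rule yields 5.3 kcal/mol less 1.4 kcal/mol, that is 3.9 kcal/mol, against 3.4 kcal/mol at ωB97M-V/def2-TZVP, 0.5 kcal/mol away, inside the margin.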